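Notes to self on this step. The forecaster saw the structures, the bonds that change, the level, the medium and the question, and it saw no number of the calculation: no energy, no length, no charge.

The reaction as drawn is `C[NH+:1](C)[CH2-:4].C[CH3:3]>>C[NH:1]C.C[CH2:3][CH3:4]`. Reading the two sides: C4-H3 and C3-C4 form, while C4-N1 and C3-H3 break. Partner A is `[CH2-:4][NH+:1](C)C`, which bears N1 and C4, and partner B is `C[CH3:3]`, which bears C3 and H3. In partner A, N1 carries the formal positive charge and C4, bonded to it, the formal negative one; N1 also bears two methyl groups and one hydrogen. In partner B, C3 carries a methyl group and H3 is one of its hydrogens. C4 takes part in three of the four changing bonds. On the product side, C4 is bonded to both C3 and the former H3, and N1 is a neutral amine nitrogen that still has its two methyl groups and its hydrogen.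

The forecaster pictured C3, H3 and C4 in a three-centre arrangement, with N1 leaving from roughly the opposite side of C4. It reasoned that the lone pair on C4 would point at C3-H3. The forecaster argued that C3-H3 would be a strong and nonpolar bond, and it judged that nothing in either partner would activate the step strongly. It guessed a figure for the barrier from that. The forecaster expected the hydrogen transfer to lead and C3-C4 to trail, so it expected C3-C4 to be still long at the transition state. It expected C4-N1 to be clearly stretched at the transition state and yet unsevered. The forecaster reasoned that bond making and bond breaking should be at a comparable stage, and it concluded that the transition state would be central.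

Now the calculation. The saddle point between the two ends has a single imaginary frequency of 769i cm-1, and the path has a single stage.

How long is the new carbon-carbon contact at that point? The path closes with C3-C4 measuring 1.53 Å at the product end of the path, and the saddle point shows C3-C4 measuring 2.29 Å at the transition state. The forecast of 2.25 Å for C3-C4 was 0.04 Å too short, which counts as a hit.

Next the departing nitrogen. The computed path opens with C4-N1 measuring 1.51 Å at the reactant end of the path, then comes C4-N1 measuring 2.40 Å at the transition state. The forecast of 2.05 Å for C4-N1 was 0.35 Å too short.

Now H3, which has two carbons to deal with. On the side it leaves, the two values are C3-H3 measuring 1.10 Å at the reactant end of the path and C3-H3 measuring 1.29 Å at the transition state. On the side it joins, the pair is C4-H3 measuring 1.27 Å and C4-H3 measuring 1.10 Å at the product end of the path.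

Lengths alone leave the question of progress open, so on to bond orders. Charges are IAO charges and bond orders are Wiberg bond orders in the IAO basis, at B3LYP-D3(BJ)/def2-SVP. For the two bonds that form, the bond order of C4-H3 at the transition state, 0.52, and that of C3-C4, 0.49, are about the same. For the two that break, the bond order of C4-N1 at the transition state, 0.18, is smaller than that of C3-H3, 0.43.

How far has each one come? C4-H3 has covered 52% of the way to its product bond order at the transition state, and C3-C4 has covered 47% of the way to its product bond order. C3-H3 has covered 53% of the way to its product bond order, and C4-N1 has covered 80% of the way to its product bond order. At the transition state, C4-N1 is further along than C3-C4, and along the path C4-N1 changes before C3-H3. The four forming and breaking bonds have made 58% of their change in bond order on average at the transition state. The blind forecast that the transition state would be central holds: the transition state is central.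

Then the imaginary mode, bond by bond. C3-H3 makes up 54% of the stretching of the four forming and breaking bonds in the imaginary mode, and C4-H3 makes up 32% of the stretching of the four forming and breaking bonds in the imaginary mode. C3-C4 makes up 7% of the stretching of the four forming and breaking bonds in the imaginary mode, and C4-N1 makes up 7% of the stretching of the four forming and breaking bonds in the imaginary mode.

What about charge flow between the partners? Partner A has taken up 0.14 e of charge at the transition state, and partner B has given up 0.14 e of charge at the transition state. Nitrogen's charge runs from N1 with a charge of -0.02 e at the reactant end of the path to N1 with a charge of -0.31 e at the transition state. For the carbon it is leaving, the comparison is C4 with a charge of -0.68 e at the reactant end of the path, then C4 with a charge of -0.49 e at the transition state.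

Energies come in only now. Unless something else is named, an energy here is an electronic energy at ωB97M-V/def2-TZVP on geometries from B3LYP-D3(BJ)/def2-SVP in the gas phase, and a barrier is counted from the complex of the two partners. On the frontier orbitals, the gap from the HOMO of partner B to the LUMO of partner A at B3LYP-D3(BJ)/def2-SVP, 9.8 eV, is larger than the gap from the HOMO of partner A to the LUMO of partner B at B3LYP-D3(BJ)/def2-SVP, 5.3 eV. On the cost of reaching the saddle point, the electronic distortion energy of partner A at B3LYP-D3(BJ)/def2-SVP in the gas phase, 29.4 kcal/mol, is larger than that of partner B, 13.0 kcal/mol. The two distorted partners meet with an electronic interaction energy of -14.5 kcal/mol between the two distorted partners at the transition state at B3LYP-D3(BJ)/def2-SVP in the gas phase. The 29.4 kcal/mol of electronic energy to distort partner A, the 13.0 kcal/mol of electronic energy to distort partner B and the electronic interaction energy of -14.5 kcal/mol between them add up to the barrier of 27.9 kcal/mol in electronic energy above the separated molecules at B3LYP-D3(BJ)/def2-SVP in the gas phase.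

Over the whole step the calculation has a reaction energy in electronic energy between the minima at the two ends of the path at ωB97M-V/def2-TZVP//B3LYP-D3(BJ)/def2-SVP in the gas phase that comes to -62.5 kcal/mol.

And the climb itself? A cross-check comes to a barrier of 39.0 kcal/mol in electronic energy above the complex of the two partners at M06-2X/def2-TZVP//B3LYP-D3(BJ)/def2-SVP in the gas phase. The figure these notes go by is a barrier of 37.7 kcal/mol in electronic energy above the complex of the two partners at ωB97M-V/def2-TZVP//B3LYP-D3(BJ)/def2-SVP in the gas phase. The blind forecast of 38.0 kcal/mol for the barrier in electronic energy above the complex of the two partners at ωB97M-V/def2-TZVP//B3LYP-D3(BJ)/def2-SVP in the gas phase was 0.3 kcal/mol too high, which counts as a hit.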